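Begin at the reactant end of the path, before any bond has started to change. There the alkene and the peracid are still the molecules drawn on the left of this scheme: `COC[CH:4]=[CH2:2].C[C:8](=[O:7])[O:1][OH:5]>>COC[C@H:4]1[CH2:2][O:5]1.C[C:8]([OH:7])=[O:1]`. As drawn, from left to right, this step is an epoxidation of an alkene by a peracid (the Prilezhaev reaction).

The alkene, `COC[CH:4]=[CH2:2]`, has its double bond between C2 and C4. C2 is a terminal methylene end: it carries two hydrogens and no other group. C4 carries one hydrogen and a methoxymethyl group. The ether oxygen of that group stands one carbon away from C4, and none of its bonds changes in this step. The peracid, `C[C:8](=[O:7])[O:1][OH:5]`, has its reacting atoms in a short chain. C8 carries a methyl group, a double bond to O7 and a single bond to O1; O1 is joined to O5; and O5 carries H5.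

Between the two ends of the path, O5 passes from O1 to the alkene. C2-O5 forms, C4-O5 forms, and C2-C4 drops to a single bond. The two new carbon-oxygen bonds share O5, and the product `COC[C@H:4]1[CH2:2][O:5]1` holds a three-membered ring of C2, C4 and O5. In that ring C2 is a methylene group, while C4 keeps its hydrogen and its methoxymethyl group and is drawn with a defined configuration.

The hydrogen passes the other way within the peracid: O5-H5 breaks and H5-O7 forms. O5-O1 breaks as well, O1-C8 rises to a double bond, and C8-O7 drops to a single bond. The second product, `C[C:8]([OH:7])=[O:1]`, is an acid in which O7 carries the former H5 and O1 is the carbonyl oxygen, with the methyl group still on C8.

Counted on the drawn structures, three bonds form, two break, and C2-C4, O1-C8 and C8-O7 change their order. The drawings fix the two ends of the path, and the eight changes named here all belong to this one step.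

At B3LYP-D3(BJ)/def2-SVP in the gas phase: electronic energies, counted from the complex of the two partners; a bond's progress is the share made of its change in Wiberg bond order between the path's two ends. This step's barrier is 18.1 kcal/mol and its reaction energy -57.9 kcal/mol. At the saddle point C2-O5 measures 2.05 Å (bond order 0.33), C4-O5 measures 2.10 Å (bond order 0.28), H5-O7 measures 1.60 Å (bond order 0.17), O5-H5 measures 1.02 Å (bond order 0.69) and O5-O1 measures 1.84 Å (bond order 0.51). 29%: so far, on the mean, the several forming and breaking bonds have come at the saddle point; over 120 steps of the class, computed alike, the median is 28%, and the middle eight tenths run from 23% to 32%: this step lies inside that span. Of these steps the half with a reaction energy of -52.6 kcal/mol or under has its saddle points at a median of 27%, the other half at 29%: in this class the bonds have come less far at the saddle points of the more downhill steps; this step is of the more downhill half. Three classes computed alike, in the order of their median reaction energies, each with that median and with the median of how far the bonds have come at its saddle points: this step's class, 120 steps: -52.6 kcal/mol, 28%; a cycloreversion of a primary ozonide to a carbonyl oxide and a carbonyl compound, 32 steps: -10.1 kcal/mol, 54%; a [2+2] cycloreversion of a cyclobutanone to a ketene and an alkene, 32 steps: +22.7 kcal/mol, 52%. Within 5 points of the median of this step's class: there lie eight of ten or more of its steps, and so much a next step of the class has to allow for; less far the more downhill that next step is.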